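`[Rh+2:6]<-1<-2<-3<-4(<-[n:2]5c(nccc5-c5[cH:3]cccn5)[NH:5]c5cccc(c5)C(OCC)=O)(<-[cH]5[cH]4[cH]1[cH-]3[cH]25)[O:4]C(C(C)(C)C)=[O:7]`

A: Both sides of this step keep Rh6-N2 and Rh6-O4, the hydrogen H5 on the amine nitrogen, and the ethyl ester on the benzene ring.

B: Here is the step. `[Rh+2:6]<-1<-2<-3<-4(<-[n:2]5c(nccc5-c5[cH:3]cccn5)[NH:5]c5cccc(c5)C(OCC)=O)(<-[cH]5[cH]4[cH]1[cH-]3[cH]25)[O:4]C(C(C)(C)C)=[O:7]>>[Rh+2:6]<-1<-2<-3<-4<-5(<-[cH]6[cH]1[cH-]4[cH]3[cH]62)([c:3]1cccnc1-c1[n:2]5c(ncc1)[NH:5]c1cccc(c1)C(=O)OCC)<-[O:4]=C(C(C)(C)C)[OH:7]`

A: The step is a carbon-hydrogen cleavage at rhodium in which a bound carboxylate takes the hydrogen.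

B: The ligands of Rh6 at the start include cyclopentadienyl and pivalate. The pyrimidine ring sits on the metal through N2, and a pyridine ring hangs on the pyrimidine carbon next to N2. C3 belongs to that pyridine ring and carries H3.

A: The source of the structures and energies is a neural network potential named OrbMol v2.

B: As drawn, Rh6-C3 and H3-O7 form, and C3-H3 breaks. The new bond completes a five-membered ring of Rh6, N2, two linking carbons and C3. O7 sits on the same carboxylate carbon as O4, and that carbon also carries the tertiary butyl group.

A: This is a single step of the cycle, from a complex treated as formed.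

B: How far does C3 stand from the metal as the step begins?

A: At the start C3 touches Rh6, a contact that is not drawn. Rh6-C3 goes from 2.48 Å through 2.20 Å at the saddle to 2.03 Å.

B: And how does H3 travel between C3 and O7?

A: C3-H3 is 1.08 Å before the step and 1.28 Å in the transition state. H3-O7 is 1.39 Å at the saddle and 0.98 Å after the step. The angle C3-H3-O7 is 165° in the transition structure.

B: What happens to the metal's other holds along the way?

A: Rh6-N2 reads 2.09 Å in the transition state, against 2.10 Å before the step and 2.09 Å after the step. Before the step Rh6-O4 is 2.03 Å, at the transition state 2.07 Å, after the step 2.14 Å. The angle N2-Rh6-C3 is 78° at the transition state and 79° after the step. At the saddle point the angle O4-Rh6-C3 comes to 102°.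

B: Does the amine hydrogen H5 stay by O4?

A: At the transition state the distance H5···O4 reads 2.1 Å; it is 2.0 Å before the step and 2.5 Å after the step.

B: Now the energies.

A: OrbMol v2 was fitted to ωB97M-V/def2-TZVPD; a small network trained at this level on similar steps corrected its electronic energies.

B: What charge does the whole complex carry?

A: The complex is a singly charged cation, taken without a counterion.

B: Values are gas-phase electronic energy, measured from the starting form.

A: The step carries a barrier of 7.3 kcal/mol.

B: The barrier rests on one starting conformer.

A: Which form of the pivalate sets the zero?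

B: The barrier starts from the form with a free carboxylate arm, not from the chelate.

A: And where does the step finish?

B: The step ends 13.0 kcal/mol below its start. The product then faces a return barrier of 20.3 kcal/mol.

A: What do these energies leave out?

B: Zero-point energy is missing from the electronic energies, and a hydrogen moves in this step.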